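Exam question: trace the reaction `CC(=O)[O:7][C@:2]1(C)[N:6]=[N:1]1>>CC(=O)[O:7][C:2]C.[N:6]#[N:1]` along its path, and state where the transition state lies and how high the barrier is.

The bonds come first. Two bonds have to break, C2-N6 and C2-N1, and no new bond is drawn on the right-hand side. Both of them join C2 to a nitrogen of the ring, and between them they hold that carbon to the N6-N1 unit. The reactant `CC(=O)[O:7][C:2]1(C)[N:6]=[N:1]1` holds a three-membered ring of one carbon and two nitrogens, closed by a nitrogen-nitrogen double bond. N6-N1 is drawn double in the ring and triple in the product `[N:6]#[N:1]`. N6 and N1 stay bonded to each other on both sides of the arrow, so the two nitrogens leave as one molecule. On the left, C2 has four neighbours: N6, N1, O7 and the methyl carbon. On the right, in `C[C:2][O:7]C(C)=O`, it has two: O7 and the methyl carbon. The ester group is drawn alike on both sides of the arrow.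

The step drawn here, read from left to right, is a loss of dinitrogen from a diazirine to a carbene.

Energies and bond orders need their terms before the path can be followed. Barriers are counted from the minimum at the reactant end of the path; unless something else is named they are given in electronic energy, in the gas phase, at B3LYP-D3(BJ)/def2-SVP. By bond order is meant the Wiberg bond order in the IAO basis.

Look at C2 and its two ring bonds: at 1% of the stretch of the path in which the bonds change the electronic energy at B3LYP-D3(BJ)/def2-SVP in the gas phase is 13.4 kcal/mol above the minimum at the reactant end of the path, with C2-N6 at 1.62 Å (bond order 0.87), C2-N1 at 1.50 Å (0.94).

Where does the transition state lie? The transition state lies at 34% of the stretch of the path in which the bonds change. At C2 the ring bonds are the place to look: at 34% of the stretch of the path in which the bonds change the electronic energy at B3LYP-D3(BJ)/def2-SVP in the gas phase is 34.5 kcal/mol above the minimum at the reactant end of the path, with C2-N6 at 2.06 Å (bond order 0.50), C2-N1 at 1.76 Å (0.63).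

How high is the barrier? The calculation arrives at a barrier in electronic energy above the minimum at the reactant end of the path at B3LYP-D3(BJ)/def2-SVP in the gas phase that comes to 34.5 kcal/mol. Beside it stands a barrier in electronic energy above the minimum at the reactant end of the path at ωB97M-V/def2-TZVP//B3LYP-D3(BJ)/def2-SVP in the gas phase that comes to 36.1 kcal/mol.

How far have C2-N6 and C2-N1 come at the transition state, taken as a pair? The two breaking bonds have made 41% of their change in bond order at the transition state, on average: by that measure (under 40% early, over 60% late) it is central; where it lies on the way, in per cent of the stretch, is another measure. The path runs in one stage.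

At 34% of the stretch of the path in which the bonds change the path is not yet at its end: the energy there lies 22.5 kcal/mol above the minimum at the product end of the path. The step as a whole carries a reaction energy of 12.0 kcal/mol in electronic energy between the minima at the two ends of the path at B3LYP-D3(BJ)/def2-SVP in the gas phase.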